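What the forecaster had in hand was the pair of drawn structures, the list of bonds that change, and the method to be used; no energy, no distance and no bond order from the calculation was available to it. The starting material is `C=C[C@H](O)NC`, with labels `C[NH:5][C@@H:2](O)[CH:1]=[CH2:8]`. C2 is the carbon that carries both the hydroxyl group and the methylamino nitrogen N5, and it is joined to the vinyl group made of C1 and C8. The product is `C[NH:5][CH2:8]/[CH:1]=[CH:2]/O`. On the way there the methylamino group moves from one end of the three-carbon unit to the other: C2-N5 breaks and N5-C8 forms. As drawn, C1-C8 drops to a single bond and C2-C1 rises to a double bond, which leaves the hydroxyl group on an alkene carbon. The four reacting atoms N5, C2, C1 and C8 have to close up into a ring of four atoms at the transition state, with the nitrogen bridging the two ends of the carbon chain.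

The forecaster reasoned that a shift of this type would be geometrically awkward, because the migrating nitrogen should have to keep contact with both ends of a short carbon chain. On that ground alone it expected a demanding climb. The forecaster thought the hydroxyl group on C2 would ease matters, since it should support positive charge at C2 as the bond to nitrogen stretches. It reasoned that the nitrogen lone pair could then reach for C8 without the old bond having to come apart completely. The forecaster judged the step to be close to thermoneutral, so it expected a transition state that would be central. Both partial bonds to nitrogen were expected to be long, and the breaking bond should be the longer of the two, because the forecaster thought the new bond goes to an open terminal carbon.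

Now to the optimised saddle point, starting with the geometry of the small ring. The old bond begins from a C2-N5 distance of 1.44 Å at the reactant end of the path. In the bridged structure the calculation finds a C2-N5 distance of 1.65 Å at the transition state. For this breaking bond, the forecast of 2.20 Å for C2-N5 was 0.55 Å too long. The new bond is the next one to look at. It shows an N5-C8 distance of 1.76 Å, on its way to an N5-C8 distance of 1.45 Å at the product end of the path. The blind forecast of 2.12 Å for N5-C8 at the transition state was 0.36 Å too long. Setting the two partial bonds side by side, N5-C8 at the transition state, 1.76 Å, is longer than C2-N5, 1.65 Å. The forecast that the breaking bond would be the longer of the two does not hold.

Lengths say only part of how much bonding is in place, and for the rest a word on definitions is needed: bond orders are Wiberg bond orders in the IAO basis and charges are IAO charges, at B3LYP-D3(BJ)/def2-SVP. The nitrogen keeps C2-N5 with a bond order of 0.76 at the transition state and already has N5-C8 with a bond order of 0.66. In the carbon chain the computed structure has C1-C8 with a bond order of 1.28 and C2-C1 with a bond order of 1.10. Measured against the whole change that each bond undergoes, N5-C8 stands at 64% of its change in bond order, while C2-N5 stands at 26% of its change in bond order. The motion across the top of the barrier belongs to a single imaginary frequency of 573i cm-1, and of the stretching of the two forming and breaking bonds in the imaginary mode, N5-C8 makes up 91%. Averaged over both bonds, the two forming and breaking bonds have made 45% of their change in bond order on average at the transition state. On where the saddle point sits along the path, the blind forecast that the transition state would be central holds: the transition state is central.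

That leaves the energies, and the convention comes first: the level is ωB97M-V/def2-TZVP//B3LYP-D3(BJ)/def2-SVP in the gas phase and the energies are given in electronic energy, unless something else is named; a barrier is counted from the minimum at the reactant end of the path. The two ends of the path are separated by a 2.1 kcal/mol reaction energy in electronic energy between the minima at the two ends of the path at ωB97M-V/def2-TZVP//B3LYP-D3(BJ)/def2-SVP in the gas phase. For the height of the saddle point two other functionals can be consulted on the same structures. One of them returns a barrier of 67.5 kcal/mol in electronic energy above the minimum at the reactant end of the path at B3LYP-D3(BJ)/def2-SVP in the gas phase. The other returns a barrier of 69.8 kcal/mol in electronic energy above the minimum at the reactant end of the path at M06-2X/def2-TZVP//B3LYP-D3(BJ)/def2-SVP in the gas phase. The reference method of this account yields a barrier of 68.4 kcal/mol in electronic energy above the minimum at the reactant end of the path at ωB97M-V/def2-TZVP//B3LYP-D3(BJ)/def2-SVP in the gas phase. Against that figure, the blind forecast of 42.0 kcal/mol for the barrier in electronic energy above the minimum at the reactant end of the path at ωB97M-V/def2-TZVP//B3LYP-D3(BJ)/def2-SVP in the gas phase was 26.4 kcal/mol too low.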